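The forecaster had the drawn structures, the list of bonds that change, the level, the medium and the question. It had no energy, no length and no charge from the calculation. The step, with its reacting atoms labelled, runs `C[C:1](C)([CH3:3])[C@@H:2](C)[O:8]O>>C[C:1](C)([O:8]O)[CH:2](C)[CH3:3]`.

On the left, C1 carries three methyl groups, C3 among them, and is joined to C2. C2 carries a hydrogen, a methyl group and the hydroperoxy group, bound through O8. On the right, the hydroperoxy group stands on C1 and the methyl group C3 stands on C2. So two groups trade places across C1-C2. C1-C3 and C2-O8 break, C2-C3 and C1-O8 form, and C1-C2 stays in place throughout. At the transition state the reacting atoms form a ring of four atoms.

The forecaster pictured both groups bridging C1-C2 at once, each partly bonded to both carbons. The forecaster reasoned that a methyl group would make a poor bridge. The forecaster reasoned that the oxygen would bridge somewhat better through its lone pairs, but that a strong carbon-oxygen bond would still have to break. It argued that neither a carbocation nor a radical would find any orbital help, with both bonds only partly made at the crossing point. The forecaster judged the barrier from these points and committed to one figure. The forecaster expected the net change to be small, with the oxygen ending up on the more substituted carbon. It reasoned that so small a net change should put the transition state midway, with each migrating group shared about equally. It expected C1-C3 and C2-O8 to be stretched by one and the same amount, beyond normal bonds but short of broken.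

Now to the calculation, and first to the energy of the climb. The level is M06-2X/def2-TZVP//B3LYP-D3(BJ)/def2-SVP in the gas phase and the energies are given in electronic energy, unless something else is named; a barrier is counted from the minimum at the reactant end of the path. For this swap the calculation gives a barrier in electronic energy above the minimum at the reactant end of the path at M06-2X/def2-TZVP//B3LYP-D3(BJ)/def2-SVP in the gas phase that comes to 95.0 kcal/mol. The blind forecast of 60.0 kcal/mol for the barrier in electronic energy above the minimum at the reactant end of the path at M06-2X/def2-TZVP//B3LYP-D3(BJ)/def2-SVP in the gas phase came out 35.0 kcal/mol too low. Between the reactant and the product lies a reaction energy of -0.2 kcal/mol in electronic energy between the minima at the two ends of the path at M06-2X/def2-TZVP//B3LYP-D3(BJ)/def2-SVP in the gas phase.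

Next come the breaking bonds, starting with the methyl group. The optimised structures show a C1-C3 distance of 1.54 Å at the reactant end of the path and then a C1-C3 distance of 2.11 Å at the transition state. The forecast of 1.95 Å for C1-C3 came out 0.16 Å too short. The hydroperoxy group comes next, with a C2-O8 distance of 1.43 Å at the reactant end of the path and then a C2-O8 distance of 2.19 Å at the transition state. The forecast of 1.95 Å for C2-O8 came out 0.24 Å too short. The new bonds at the top of the climb stand at a C2-C3 distance of 2.07 Å and a C1-O8 distance of 2.27 Å. The finished bonds come to a C2-C3 distance of 1.54 Å at the product end of the path and a C1-O8 distance of 1.45 Å.

The top of the climb has a single imaginary frequency of 857i cm-1, and the path runs in one stage. In that motion, C2-C3 makes up 34% of the stretching of the four forming and breaking bonds in the imaginary mode, and C1-C3 makes up 24% of the stretching of the four forming and breaking bonds in the imaginary mode.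

Bond orders and charges come next. The charges are IAO charges and the bond orders are of Wiberg's kind, in the IAO basis, at B3LYP-D3(BJ)/def2-SVP. The migrating methyl carbon shows C3 with a charge of -0.38 e at the reactant end of the path and then C3 with a charge of -0.46 e at the transition state. The oxygen shows O8 with a charge of -0.24 e at the reactant end of the path and then O8 with a charge of -0.52 e at the transition state. The carbon that loses the methyl group shows C1 with a charge of 0.05 e at the reactant end of the path and then C1 with a charge of 0.22 e at the transition state.

The two bonds being broken come to a bond order of 0.38 for C1-C3 and a bond order of 0.21 for C2-O8. The two being made come to a bond order of 0.41 for C2-C3 and a bond order of 0.17 for C1-O8. On the sequence of events, along the path C2-O8 changes before C2-C3, and along the path C1-C3 changes before C1-O8. Counted as progress, C1-C3 has covered 62% of the way to its product bond order at the transition state, and C2-O8 has covered 79% of the way to its product bond order. For the new bonds, C2-C3 has covered 40% of the way to its product bond order, and C1-O8 has covered 16% of the way to its product bond order. The four forming and breaking bonds have made 49% of their change in bond order on average. The blind forecast that the transition state would be central holds: the transition state is central.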